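`C/C=[C:7](/C)[N:1]=[C:3]=[O:8]`

Look at the bonds that have to be made and broken. The new bond is C7-O8, which forms. The old bond is C7-N1, which breaks. Here is the whole step with its labels: `C/C=[C:7](/C)[N:1]=[C:3]=[O:8]>>C/C=[C:7](/C)[O:8][C:3]#[N:1]`. In the reactant `C/C=[C:7](/C)[N:1]=[C:3]=[O:8]`, the alkenyl carbon C7 holds the nitrogen end of a chain of three atoms, N1, C3 and O8. In the product `C/C=[C:7](/C)[O:8][C:3]#[N:1]`, the same carbon holds the oxygen end. What happens inside the chain? As drawn, N1-C3 goes from a double to a triple bond, and C3-O8 drops to a single bond. So the chain turns round on C7, and you can count who takes part: C7, N1, C3 and O8. At the saddle point the reacting atoms form a ring of four atoms.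

Now the questions. How high is the barrier for such a turn? What does the product cost against the reactant? And how does the number depend on the level that you ask? You need a convention before any energy is named: unless something else is named, an energy here is an electronic energy at B3LYP-D3(BJ)/def2-SVP in the gas phase, and a barrier is counted from the minimum at the reactant end of the path. The saddle point and the minima on both sides were optimised at that level, and every other level is a single point on those structures.

Start with the geometry's own level, where the optimised structures yield a 92.6 kcal/mol barrier in electronic energy above the minimum at the reactant end of the path at B3LYP-D3(BJ)/def2-SVP in the gas phase. Between the two ends of the path stands a reaction energy of 33.2 kcal/mol in electronic energy between the minima at the two ends of the path at B3LYP-D3(BJ)/def2-SVP in the gas phase. What does the dispersion term do here? Take it away, and you have a 93.7 kcal/mol barrier in electronic energy above the minimum at the reactant end of the path at B3LYP/def2-SVP//B3LYP-D3(BJ)/def2-SVP in the gas phase. Said as a shift, at B3LYP-D3(BJ)/def2-SVP, in electronic energy, the D3(BJ) dispersion term lowers the barrier, counted from the minimum at the reactant end of the path, by 1.1 kcal/mol.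

Next level, please. The single points there give an 88.7 kcal/mol barrier in electronic energy above the minimum at the reactant end of the path at M06-2X/def2-TZVP//B3LYP-D3(BJ)/def2-SVP in the gas phase. As for the shift, going from B3LYP-D3(BJ)/def2-SVP to M06-2X/def2-TZVP//B3LYP-D3(BJ)/def2-SVP, in electronic energy in the gas phase, lowers the barrier, counted from the minimum at the reactant end of the path, by 4.0 kcal/mol. The product end comes with a reaction energy of 27.3 kcal/mol in electronic energy between the minima at the two ends of the path at M06-2X/def2-TZVP//B3LYP-D3(BJ)/def2-SVP in the gas phase.

One level is left. Its answer for the climb is an 86.6 kcal/mol barrier in electronic energy above the minimum at the reactant end of the path at ωB97M-V/def2-TZVP//B3LYP-D3(BJ)/def2-SVP in the gas phase. For the two ends of the path you find a reaction energy of 28.3 kcal/mol in electronic energy between the minima at the two ends of the path at ωB97M-V/def2-TZVP//B3LYP-D3(BJ)/def2-SVP in the gas phase. And the shift against the level of the geometry? Write this down: going from B3LYP-D3(BJ)/def2-SVP to ωB97M-V/def2-TZVP//B3LYP-D3(BJ)/def2-SVP, in electronic energy in the gas phase, lowers the barrier, counted from the minimum at the reactant end of the path, by 6.1 kcal/mol.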